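The labelled equation `[CH:8]#[N+:3][CH2-:7].C1CC1[CH:6]=[CH2:4]>>C1CC1[C@@H:6]1[CH2:7][N:3]=[CH:8][CH2:4]1` names the bonds at stake: C8-C4 has to form and C7-C6 has to form, while no pair of bonded atoms comes apart. C4-C6 drops to a single bond. The molecule `[CH:8]#[N+:3][CH2-:7]` is the same in all twelve members. Its nitrogen N3 carries a positive formal charge and stands between two carbons: C8, joined to N3 by a triple bond, and the methylene carbon C7, which carries the negative formal charge. These two carbons are the atoms that take up the new bonds. The other molecule is an alkene, here `[CH2:4]=[CH:6]C1CC1`, in which C4 is the methylene end and C6 is the carbon that bears the group. The product `[CH:8]1=[N:3][CH2:7][C@@H:6](C2CC2)[CH2:4]1` holds a five-membered ring of four carbons and one nitrogen, with a carbon-nitrogen double bond in the ring and one stereocentre. In the ring, C6 stands next to C7, and C4 stands next to C8.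

What changes along the series is the group on C6, and that group sits directly on a reacting carbon. The twelve groups can be sorted by the atom that joins them to C6. Seven are joined through carbon. Two of these are small rings: cyclopropyl, as drawn above, and cyclobutyl, in `C=CC1CCC1`. Three are joined through a methylene carbon: benzyl, allyl and cyanomethyl, the last in `C=CCC#N`. In the pentafluoroethyl group of `C=CC(F)(F)C(F)(F)F` the joining carbon bears two fluorines, and in the methylcarbamoyl group of `C=CC(=O)NC` it is a carbonyl carbon. Three groups are joined through oxygen: trimethylsiloxy in `C=CO[Si](C)(C)C`, and acetoxy and methoxycarbonyloxy, whose oxygen also bears a carbonyl carbon, as in `C=COC(C)=O`. One group is joined through nitrogen, the acetyl(methyl)amino group of `C=CN(C)C(C)=O`, and one through boron, the dimethoxyboryl group of `C=CB(OC)OC`.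

How high is the barrier for each group? For the numbers that now enter, unless something else is named, an energy here is an electronic energy at ωB97M-V/def2-TZVP on geometries from B3LYP-D3(BJ)/def2-SVP in the gas phase and a barrier is counted from the separated molecules. The lowest barriers in electronic energy above the separated molecules at ωB97M-V/def2-TZVP//B3LYP-D3(BJ)/def2-SVP in the gas phase in the series are about the same: 1.2 kcal/mol for the dimethoxyboryl member, 1.2 kcal/mol for the pentafluoroethyl member and 1.4 kcal/mol for the methylcarbamoyl member. The highest barriers in electronic energy above the separated molecules at ωB97M-V/def2-TZVP//B3LYP-D3(BJ)/def2-SVP in the gas phase in the series are about the same: 10.9 kcal/mol for the acetyl(methyl)amino member and 10.6 kcal/mol for the trimethylsiloxy member. Among the groups joined through a ring carbon or a benzylic chain, the barrier in electronic energy above the separated molecules at ωB97M-V/def2-TZVP//B3LYP-D3(BJ)/def2-SVP in the gas phase for the cyclopropyl member, 8.8 kcal/mol, and that for the benzyl member, 8.7 kcal/mol, are about the same. For one group from the carbon set and one from the oxygen set, the barrier in electronic energy above the separated molecules at ωB97M-V/def2-TZVP//B3LYP-D3(BJ)/def2-SVP in the gas phase for the cyanomethyl member, 5.9 kcal/mol, is lower than that for the methoxycarbonyloxy member, 7.4 kcal/mol. Beside these stands a barrier for the acetoxy member of 7.4 kcal/mol in electronic energy above the separated molecules at ωB97M-V/def2-TZVP//B3LYP-D3(BJ)/def2-SVP in the gas phase. The four-membered ring brings a barrier for the cyclobutyl member of 7.8 kcal/mol in electronic energy above the separated molecules at ωB97M-V/def2-TZVP//B3LYP-D3(BJ)/def2-SVP in the gas phase. The last group to place gives a barrier for the allyl member of 8.1 kcal/mol in electronic energy above the separated molecules at ωB97M-V/def2-TZVP//B3LYP-D3(BJ)/def2-SVP in the gas phase. The series spans a range of 9.7 kcal/mol between the lowest and the highest value of the barrier in electronic energy above the separated molecules at ωB97M-V/def2-TZVP//B3LYP-D3(BJ)/def2-SVP in the gas phase in the series.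

With the heights in place, the next question concerns the saddle point itself: how far have the two new bonds come there? For what comes now, the bond orders are of Wiberg's kind, in the IAO basis and the charges are IAO charges, at B3LYP-D3(BJ)/def2-SVP. The transition state is early in all twelve members. For the group joined through boron, the two forming bonds have made 20% of their change in bond order on average at the transition state of the dimethoxyboryl member; for the trimethylsiloxy group, the two forming bonds have made 28% of their change in bond order on average at the transition state of the trimethylsiloxy member.

How evenly do the two new bonds share that change? At the transition state of the trimethylsiloxy member, C7-C6 and C8-C4 are about equally far along, with a synchronicity of 0.98 at the transition state of the trimethylsiloxy member. The benzyl group shows a synchronicity of 0.99 at the transition state of the benzyl member. The group with the carbonyl carbon on C6 shows a synchronicity of 0.78 at the transition state of the methylcarbamoyl member, and the group with boron on C6 shows a synchronicity of 0.78 at the transition state of the dimethoxyboryl member.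

The charges on the two alkene carbons remain to be looked at. C6 carries the group, and the atom bound to it differs from member to member. Across the series, in rising order of the charge on C6 at the transition state: the dimethoxyboryl member, -0.33 e; the methylcarbamoyl member, -0.25 e, and the pentafluoroethyl member, -0.25 e, about the same; the cyanomethyl member, -0.18 e, and the cyclobutyl member, -0.17 e, and the allyl member, -0.16 e, and the benzyl member, -0.16 e, and the cyclopropyl member, -0.16 e, about the same; the acetyl(methyl)amino member, -0.08 e; the acetoxy member, 0.00 e, and the methoxycarbonyloxy member, 0.00 e, about the same; the trimethylsiloxy member, 0.04 e. Does the charge on C6 go along with the barrier here? Among the twelve members, in forty-one of the forty-seven pairs that differ in both, the lower barrier in electronic energy above the separated molecules at ωB97M-V/def2-TZVP//B3LYP-D3(BJ)/def2-SVP in the gas phase goes with the more negative charge on C6 at the transition state, in the other six with the more positive; in four further pairs the barrier differs though that charge does not. The other alkene carbon, C4, carries two hydrogens in every member and no group.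

Among the boron-bound group and the two groups with fluorine or a carbonyl carbon at the joining position stand C4 with a charge of -0.23 e at the transition state of the dimethoxyboryl member, C4 with a charge of -0.24 e at the transition state of the methylcarbamoyl member and C4 with a charge of -0.26 e at the transition state of the pentafluoroethyl member. The groups joined through oxygen give C4 with a charge of -0.35 e at the transition state of the trimethylsiloxy member, C4 with a charge of -0.31 e at the transition state of the acetoxy member and C4 with a charge of -0.31 e at the transition state of the methoxycarbonyloxy member. The group joined through nitrogen gives C4 with a charge of -0.33 e at the transition state of the acetyl(methyl)amino member. The methylene-joined groups give C4 with a charge of -0.29 e at the transition state of the cyanomethyl member, C4 with a charge of -0.29 e at the transition state of the benzyl member and C4 with a charge of -0.29 e at the transition state of the allyl member. The two small rings give C4 with a charge of -0.29 e at the transition state of the cyclopropyl member and C4 with a charge of -0.29 e at the transition state of the cyclobutyl member. Does the charge on C4 go along with the barrier here? Among the twelve members, in every pair that differs in both, the lower barrier in electronic energy above the separated molecules at ωB97M-V/def2-TZVP//B3LYP-D3(BJ)/def2-SVP in the gas phase goes with the less negative charge on C4 at the transition state; in twelve further pairs the barrier differs though that charge does not.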